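I start from the bonds in `C[N:3]1[CH2:5][C@:4](C)(c2ccc(Br)cc2)[C:7]1=O>>C[N:3]=[C:7]=O.C[C:4](c1ccc(Br)cc1)=[CH2:5]`. C4-C7 breaks. C5-N3 breaks. Two bonds break, and no new bond joins atoms that were apart. C4-C5 rises to a double bond. N3-C7 rises to a double bond. The reactant is a four-membered ring. N3 carries a methyl group. C4 carries a methyl group and a bromophenyl ring. C5 is the methylene end, and C7 holds the carbonyl oxygen. Two molecules come out: C7 stays on N3 with its oxygen, and C5 stays on C4.

As drawn, from left to right, this step is a [2+2] cycloreversion of a beta-lactam to an alkene and an isocyanate.

Now I list what I have to settle. How high is the saddle point of this one step? Does that height stay put when I change the kind of energy? Does it stay put when I keep the geometries and change the level? And where does the step end?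

I need a convention before any number. Energies are given in electronic energy at ωB97M-V/def2-TZVP//B3LYP-D3(BJ)/def2-SVP in the gas phase and a barrier is counted from the reactant at its lowest located minimum, unless something else is named. On that footing, the step has a 59.6 kcal/mol barrier above the reactant at its lowest located minimum, in electronic energy at ωB97M-V/def2-TZVP//B3LYP-D3(BJ)/def2-SVP in the gas phase.

That is my starting rung. I go on one kind of energy at a time. On the next rung, the step has a 56.7 kcal/mol barrier above the reactant at its lowest located minimum, in electronic energy with zero-point energy at ωB97M-V/def2-TZVP//B3LYP-D3(BJ)/def2-SVP in the gas phase. Then I write down a 56.9 kcal/mol barrier above the reactant at its lowest located minimum, in enthalpy at ωB97M-V/def2-TZVP//B3LYP-D3(BJ)/def2-SVP in the gas phase.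

The free energy of activation is the gap in free energy between the saddle point and the reactant, the quantity that enters a rate expression. I write down a 56.1 kcal/mol barrier above the reactant at its lowest located minimum, in free energy (harmonic, 1 atm) at ωB97M-V/def2-TZVP//B3LYP-D3(BJ)/def2-SVP in the gas phase. Now I change the treatment of the low modes. The step then has a 56.4 kcal/mol barrier above the reactant at its lowest located minimum, in free energy (low modes after Grimme, 1 atm) at ωB97M-V/def2-TZVP//B3LYP-D3(BJ)/def2-SVP in the gas phase.

My last rung is the standard state. For the harmonic treatment I note a 56.1 kcal/mol barrier above the reactant at its lowest located minimum, in free energy (harmonic, 1 M) at ωB97M-V/def2-TZVP//B3LYP-D3(BJ)/def2-SVP in the gas phase. For the low modes after Grimme I note a 56.4 kcal/mol barrier above the reactant at its lowest located minimum, in free energy (low modes after Grimme, 1 M) at ωB97M-V/def2-TZVP//B3LYP-D3(BJ)/def2-SVP in the gas phase.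

That finishes the kinds of energy. I turn to the level of theory and leave the structures alone. Keeping the structures of the saddle point and of the minima on both sides as B3LYP-D3(BJ)/def2-SVP gave them, the barrier in electronic energy above the reactant at its lowest located minimum in the gas phase is 57.0 kcal/mol at B3LYP-D3(BJ)/def2-SVP, 55.6 kcal/mol at B3LYP/6-31G(d), 52.6 kcal/mol at B3LYP-D3(BJ)/def2-TZVP, 59.2 kcal/mol at M06-2X/def2-TZVP and 59.6 kcal/mol at ωB97M-V/def2-TZVP. I take the shifts one at a time. Set against B3LYP-D3(BJ)/def2-SVP, B3LYP/6-31G(d)//B3LYP-D3(BJ)/def2-SVP lowers the barrier, counted from the reactant at its lowest located minimum, by 1.4 kcal/mol; both barriers are in electronic energy in the gas phase. Next, set against B3LYP-D3(BJ)/def2-SVP, B3LYP-D3(BJ)/def2-TZVP//B3LYP-D3(BJ)/def2-SVP lowers the barrier, counted from the reactant at its lowest located minimum, by 4.4 kcal/mol; both barriers are in electronic energy in the gas phase. Then, set against B3LYP-D3(BJ)/def2-SVP, M06-2X/def2-TZVP//B3LYP-D3(BJ)/def2-SVP raises the barrier, counted from the reactant at its lowest located minimum, by 2.2 kcal/mol; both barriers are in electronic energy in the gas phase.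

My last question is where the step leads. The step ends with a 9.2 kcal/mol reaction energy between the minima at the two ends of the path, in electronic energy at ωB97M-V/def2-TZVP//B3LYP-D3(BJ)/def2-SVP in the gas phase. I also record a 6.6 kcal/mol reaction energy between the minima at the two ends of the path, in electronic energy at B3LYP-D3(BJ)/def2-SVP in the gas phase.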